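`c1cc[n:4]c(C2CCC2)c1.[CH2:8]1[O:3][O:2]1`

Next to N4, the nitrogen of the pyridine, stands a ring carbon that bears a cyclobutyl group, and O3 is bonded to O2 and to C8, as drawn in `c1cc[n:4]c(C2CCC2)c1.[CH2:8]1[O:3][O:2]1>>c1cc[n+:4]([O-:3])c(C2CCC2)c1.[CH2:8]=[O:2]`. The step drawn here, read from left to right, is an oxidation of a pyridine at nitrogen to its N-oxide by a dioxirane. On the left, N4 has two ring carbons as its neighbours and carries no hydrogen and no formal charge. Its second neighbouring carbon bears a hydrogen. The cyclobutyl group is joined to the pyridine through one carbon of its four-membered ring. The dioxirane is a three-membered ring of C8, O2 and O3, in which C8 bears two hydrogens and each oxygen has only its two ring bonds. Both reactants are neutral. The N4-O3 bond forms between the two molecules. The O3-O2 bond breaks, and the O3-C8 bond breaks as well. The O2-C8 bond rises to a double bond. In the product, N4 bears O3 as a new substituent, with a formal positive charge on N4 and a formal negative charge on O3, and O2 and C8 make up a separate molecule, formaldehyde. Measured from the separated molecules, the two barriers share one level, B3LYP-D3(BJ)/def2-SVP, which also gave geometries and harmonic frequencies; each gas counts as ideal, 1 atm, 298.15 K; in this class two molecules meet at the saddle point. Zero-point energy, thermal enthalpy and entropy all change on the way up; the first two changes, and minus the temperature times the third, make the electronic barrier a free energy of activation. This step's barrier goes from 8.6 kcal/mol in electronic energy to 19.5 kcal/mol in free energy: by +10.9 kcal/mol. By itself the entropy term is +10.8 kcal/mol: two molecules that moved freely are one unit at the saddle point, and that motion is now vibration. Among 33 steps of this class the correction runs from +9.9 kcal/mol to +12.5 kcal/mol in four cases of five, with +11.9 kcal/mol as its median; the step told here lies inside that range. The class's lesson for a further step: electronic barrier plus 11.9 kcal/mol for the barrier in free energy; a margin of 2.0 kcal/mol covered at least four in five counted steps. Tried on this step: 8.6 kcal/mol and 11.9 kcal/mol add up to 20.5 kcal/mol; the calculation gives 19.5 kcal/mol: 1.0 kcal/mol off, inside the margin.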